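`N#C[C:9]1=[CH:1][CH:4]=[CH:8]C1.C[N:6]=[O:5]>>C[N:6]1[C@:9]2(C#N)C[C@@H:8]([CH:4]=[CH:1]2)[O:5]1`

`C[C:9]1=[CH:1][CH:4]=[CH:8]C1.C[N:6]=[O:5]>>C[C@:9]12C[C@H:8]([CH:4]=[CH:1]1)[O:5][N:6]2C`

Taken from left to right as drawn, the one reaction is a hetero-Diels-Alder reaction of a diene with a heterodienophile and so is the other.

The cyano member and the methyl member share one partner on the left-hand side: a nitroso compound, with a methyl group on N6 and a double bond between N6 and O5. The other partner in each is a ring of five carbons, with double bonds at C9-C1 and C4-C8, a single bond at C1-C4, and a methylene carbon linking C8 to C9. On the right-hand side of each reaction stands one bicyclic product. It has two bonds that the left-hand side lacks: C9-N6 and C8-O5. These close a six-membered ring of C9, C1, C4, C8, O5 and N6, bridged by the methylene carbon between C8 and C9. C9-C1 drops to a single bond, C4-C8 drops to a single bond, and N6-O5 drops to a single bond, while C1-C4 rises to a double bond. The one group that is changed stands on C9: the cyano group in the cyano member, the methyl group in the methyl member. On the left-hand side it sits on a double-bonded ring carbon, at one end of C9-C1. On the right-hand side it sits on that same atom, which now carries the new bond to N6.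

Gas phase and electronic energy are common to the four reaction energies; at neither level is a structure relaxed again: reactants and products stand as optimised at B3LYP-D3(BJ)/def2-SVP; reaction energies are ranked with their signs, the more negative being the lower, and not ranked at 1.0 kcal/mol or less apart; either member's reaction energy is a difference between the separate, relaxed molecules of the two sides: right-hand side less left-hand side.

The cyano member's reaction energy at M06-2X/def2-TZVP amounts to -11.3 kcal/mol, the methyl member's to -19.7 kcal/mol, so that the methyl member lies 8.4 kcal/mol lower.

At ωB97M-V/def2-TZVP the reaction energy of the cyano member is -11.8 kcal/mol and that of the methyl member -19.8 kcal/mol; the two differ by 8.0 kcal/mol, with the methyl member the lower.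

Subtracting the cyano member's reaction energy from the methyl member's gives the energy of a formal exchange: the methyl member's reaction forwards, the cyano member's backwards.

As the level changes, the cyano member's reaction energy shifts by -0.5 kcal/mol, the methyl member's by -0.1 kcal/mol; the difference reads -8.4 kcal/mol at M06-2X/def2-TZVP and -8.0 kcal/mol at ωB97M-V/def2-TZVP and so changes by 0.4 kcal/mol.

For 527 pairs from 530 reactions of the class, the median shift of a reaction energy is 0.7 kcal/mol in size, the median change of a difference 0.2 kcal/mol; eight in ten differences change by 0.5 kcal/mol or less; ranking is possible at M06-2X/def2-TZVP for 373 pairs: at ωB97M-V/def2-TZVP the ranking comes out the same in 354, opposite in none, too close to call in 19; that count includes this pair.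

On a further pair from this class, take the difference as it stands at M06-2X/def2-TZVP and use that value at ωB97M-V/def2-TZVP: eight pairs out of ten stay within 0.5 kcal/mol; the lower member stays the lower in 354 of 373 pairs that can be ranked; one reaction energy alone shifts by 0.7 kcal/mol in the median, at least double the 0.2 kcal/mol of a difference; the accuracy of either level is not what these counts test.

Carried over unchanged, this pair's difference would be off by 0.4 kcal/mol, within the 0.5 kcal/mol allowed; and the methyl member keeps the lower reaction energy from M06-2X/def2-TZVP to ωB97M-V/def2-TZVP.

How often such an estimate holds was counted on some computed cases of the class; for further cases it may hold less often.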